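Question: what happens along the path of the step `C/[C:7](C1OCCO1)=[S+:5]\[O-:4].COC(=O)[CH:3]=[CH2:8]>>COC(=O)[C@@H:3]1[C@@:7](C)(C2OCCO2)[S:5][O:4][CH2:8]1`, from the reactant end to the product end?

Answer: start with the groups as drawn. In the sulfine, C7 carries a methyl group and a dioxolanyl ring and is doubly bonded to S5. S5 bears the formal positive charge, and O4, bonded to S5, bears the formal negative charge. In the alkene, C3 carries the ester group and one hydrogen, and C8 is the methylene end.

As drawn, from left to right, this step is a 1,3-dipolar cycloaddition of a sulfine (a thiocarbonyl oxide) to an alkene. Two bonds form, C7-C3 and O4-C8. C7-S5 drops to a single bond, and C3-C8 drops to a single bond. Of the two ways of joining the ends, the drawing has the carbon bearing the ester group meeting the carbon of the sulfine, and the methylene end meeting its oxygen. The ring that closes runs C3, C7, S5, O4, C8 and back to C3. In it C7 holds the methyl group, the dioxolanyl ring, S5 and C3, and C3 holds the ester group. The formal charges on S5 and O4 are gone in the drawn product. The ester group, the methyl group and the dioxolanyl ring appear unchanged on the product side.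

Energies and bond orders come in now. What follows is electronic energy at B3LYP-D3(BJ)/def2-SVP in the gas phase wherever nothing else is named, with each barrier counted from the complex of the two partners. Bond orders are Wiberg bond orders in the IAO basis and charges are IAO charges.

How many stages does the path have? The path runs in one stage. Where does the transition state lie? The transition state lies at 48% of the stretch of the path in which the bonds change. Judged by how far the bond changes have come, the transition state is early. In the calculation the transition state is exo, with the ester carbonyl group s-trans to the C3-C8 double bond, and the reacting atoms form a ring of five atoms.

The atoms to watch are C7 with C3 and O4 with C8. 48% into the stretch of the path in which the bonds change, the electronic energy at B3LYP-D3(BJ)/def2-SVP in the gas phase stands at 17.4 kcal/mol above the complex of the two partners; C7-C3 is 2.36 Å long (bond order 0.31), O4-C8 is 2.00 Å long (0.43).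

How high is the climb? The calculation gives a barrier of 17.4 kcal/mol in electronic energy above the complex of the two partners at B3LYP-D3(BJ)/def2-SVP in the gas phase. Beside it stands a barrier of 26.1 kcal/mol in electronic energy above the complex of the two partners at ωB97M-V/def2-TZVP//B3LYP-D3(BJ)/def2-SVP in the gas phase.

Do the two new bonds change together or one after the other? C7-C3 reaches half of its change at 60% of the stretch of the path in which the bonds change, and O4-C8 reaches half of its change at 52% of that stretch.

Now look again at C7-C3 and O4-C8. 75% into the stretch of the path in which the bonds change, the electronic energy at B3LYP-D3(BJ)/def2-SVP in the gas phase stands at 4.8 kcal/mol above the complex of the two partners; C7-C3 is 2.09 Å long (bond order 0.66), O4-C8 is 1.67 Å long (0.80). At 75% of that stretch the path is not yet at its end: the energy there lies 34.3 kcal/mol above the minimum at the product end of the path. The step has a reaction energy in electronic energy between the minima at the two ends of the path at B3LYP-D3(BJ)/def2-SVP in the gas phase that comes to -29.5 kcal/mol. A basis as small as def2-SVP describes oxidised sulfur poorly. With the geometries unchanged, a better level, ωB97M-V/def2-TZVP, gives this step a reaction energy of -25.2 kcal/mol.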